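`Br/[CH:8]=[CH:2]/[CH:7]=[CH2:3].CC(C)[CH:5]=[O:9]`

Notes to self, hetero-Diels-Alder step. The ring in which the bonds change runs C8, C2, C7, C3, O9, C5: at the saddle point the reacting atoms form a ring of six atoms, and the approach is exo. The diene `[CH2:3]=[CH:7]/[CH:2]=[CH:8]/Br` brings four carbons, with bromine sitting on C8. The aldehyde `CC(C)[CH:5]=[O:9]` brings C5 and O9, with the isopropyl group on C5. With labels the whole step is `Br/[CH:8]=[CH:2]/[CH:7]=[CH2:3].CC(C)[CH:5]=[O:9]>>CC(C)[C@@H:5]1[C@@H:8](Br)[CH:2]=[CH:7][CH2:3][O:9]1`.

Reading the bonds off the drawing: C8-C5 forms and C3-O9 forms. C8-C2 drops to a single bond, C7-C3 drops to a single bond, and C5-O9 drops to a single bond. C2-C7 rises to a double bond. The product `CC(C)[C@H]1OCC=C[C@@H]1Br` is a six-membered cyclic ether with bromine and the isopropyl group on neighbouring ring carbons.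

What do I want to remember? How high is the barrier, what is the reaction energy, and how do both numbers differ when the saddle point and the minima keep their optimised structures and only the level of the energy is changed?

Convention for everything below: the level is B3LYP-D3(BJ)/def2-SVP in the gas phase and the energies are given in electronic energy, unless something else is named; a barrier is counted from the separated molecules. With the geometry's own level, the calculation finds a barrier in electronic energy above the separated molecules at B3LYP-D3(BJ)/def2-SVP in the gas phase that comes to 22.0 kcal/mol. Beside it stands a reaction energy of -27.6 kcal/mol in electronic energy between the separate, relaxed molecules of the two sides at B3LYP-D3(BJ)/def2-SVP in the gas phase.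

Now the other levels, all on the same geometries. For the one that differs in the dispersion term of its name, I get a barrier in electronic energy above the separated molecules at B3LYP/def2-SVP//B3LYP-D3(BJ)/def2-SVP in the gas phase that comes to 31.7 kcal/mol. As for the shift, going from B3LYP-D3(BJ)/def2-SVP to B3LYP/def2-SVP//B3LYP-D3(BJ)/def2-SVP, in electronic energy in the gas phase, raises the barrier, counted from the separated molecules, by 9.7 kcal/mol. The matching number for the two sides is a reaction energy of -19.2 kcal/mol in electronic energy between the separate, relaxed molecules of the two sides at B3LYP/def2-SVP//B3LYP-D3(BJ)/def2-SVP in the gas phase.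

Next, the other basis set with the dispersion term kept. Here the computed value is a barrier in electronic energy above the separated molecules at B3LYP-D3(BJ)/6-31G(d)//B3LYP-D3(BJ)/def2-SVP in the gas phase that comes to 21.2 kcal/mol. Against home, going from B3LYP-D3(BJ)/def2-SVP to B3LYP-D3(BJ)/6-31G(d)//B3LYP-D3(BJ)/def2-SVP, in electronic energy in the gas phase, moves the barrier, counted from the separated molecules, by 0.8 kcal/mol, which counts as about the same. This comes with a reaction energy of -28.0 kcal/mol in electronic energy between the separate, relaxed molecules of the two sides at B3LYP-D3(BJ)/6-31G(d)//B3LYP-D3(BJ)/def2-SVP in the gas phase.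

Then the two remaining names. On the same geometries, the next entry in my notes is a barrier in electronic energy above the separated molecules at M06-2X/def2-TZVP//B3LYP-D3(BJ)/def2-SVP in the gas phase that comes to 27.5 kcal/mol. For the shift, going from B3LYP-D3(BJ)/def2-SVP to M06-2X/def2-TZVP//B3LYP-D3(BJ)/def2-SVP, in electronic energy in the gas phase, raises the barrier, counted from the separated molecules, by 5.5 kcal/mol. Its companion is a reaction energy of -28.2 kcal/mol in electronic energy between the separate, relaxed molecules of the two sides at M06-2X/def2-TZVP//B3LYP-D3(BJ)/def2-SVP in the gas phase.

For the remaining one, the result is a barrier in electronic energy above the separated molecules at ωB97X-D/def2-TZVP//B3LYP-D3(BJ)/def2-SVP in the gas phase that comes to 29.3 kcal/mol. Its companion is a reaction energy of -25.9 kcal/mol in electronic energy between the separate, relaxed molecules of the two sides at ωB97X-D/def2-TZVP//B3LYP-D3(BJ)/def2-SVP in the gas phase. And the shift to note down: going from B3LYP-D3(BJ)/def2-SVP to ωB97X-D/def2-TZVP//B3LYP-D3(BJ)/def2-SVP, in electronic energy in the gas phase, raises the barrier, counted from the separated molecules, by 7.3 kcal/mol.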